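Faced with `Br[c:6]1[n:5][n:9][cH:4][n:10][n:8]1.CO[C:11]#[CH:7]>>CO[C:11]1=[CH:7][C@:6]2(Br)[N:5]=[N:9][C@H:4]1[N:10]=[N:8]2`, the forecaster thought of the ring as a partner that would take up the alkyne across its two carbon atoms C4 and C6. The step drawn here, read from left to right, is a Diels-Alder reaction of an azine with an alkyne. Partner A is `Br[c:6]1[n:5][n:9][cH:4][n:10][n:8]1`, which bears C4, N5, C6, N8, N9 and N10, and partner B is `[CH:7]#[C:11]OC`, which bears C7 and C11. Partner A carries bromine on C6 and hydrogen on C4. Partner B ends in C7, which bears hydrogen, and C11, which bears the methoxy group. Two bonds must form, C6-C7 and C4-C11. In the drawn product, N5-N9, N8-N10 and C7-C11 are all double bonds.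

What could be inferred from the drawings alone? The forecaster reasoned that the ring was strongly short of electrons and that the bromine on C6 would pull out further density. It reasoned that the oxygen lone pair of the methoxy group would push density toward C7. C7 should then reach toward C6, and that bond should be the more advanced one. C11 was expected to be the less nucleophilic end of the alkyne, and it should close onto C4 with a lag. The forecaster expected a clear gap between the two lengths, with C6-C7 the short one and C4-C11 stretched out. It judged that the halogen on the ring and the donor on the alkyne should narrow the frontier gap and bring the barrier down. It assumed that bringing two molecules together would add a cost of its own. The forecaster concluded that the good match between the partners should place the transition state early on the path.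

Each link of that chain needs a number, and the energies need terms. What follows is free energy (harmonic, 1 atm) at PBE0-D3(BJ)/def2-TZVP on geometries from B3LYP-D3(BJ)/def2-SVP in the gas phase, with each barrier counted from the separated molecules, wherever nothing else is named. What separates the two ends of the step? The calculation has a -36.9 kcal/mol reaction energy in free energy (harmonic, 1 atm) between the separate, relaxed molecules of the two sides at PBE0-D3(BJ)/def2-TZVP//B3LYP-D3(BJ)/def2-SVP in the gas phase. What does it take to bring the partners to the saddle point? The 18.2 kcal/mol of electronic energy to distort partner A, the 10.4 kcal/mol of electronic energy to distort partner B and the electronic interaction energy of -16.3 kcal/mol between them add up to the barrier of 12.3 kcal/mol in electronic energy above the separated molecules at B3LYP-D3(BJ)/def2-SVP in the gas phase. Of the two distortions, the electronic distortion energy of partner A at B3LYP-D3(BJ)/def2-SVP in the gas phase, 18.2 kcal/mol, is larger than that of partner B, 10.4 kcal/mol. What remains to be known is the height in free energy. The step has a barrier of 24.9 kcal/mol in free energy (harmonic, 1 atm) above the separated molecules at PBE0-D3(BJ)/def2-TZVP//B3LYP-D3(BJ)/def2-SVP in the gas phase, and the blind forecast of 22.0 kcal/mol for the barrier in free energy (harmonic, 1 atm) above the separated molecules at PBE0-D3(BJ)/def2-TZVP//B3LYP-D3(BJ)/def2-SVP in the gas phase came out 2.9 kcal/mol too low.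

Where do the new bonds stand at that point? The optimised structure has C6-C7 at 2.23 Å at the transition state; the forecast of 2.15 Å for C6-C7 came out 0.08 Å too short, which counts as a hit. The other forming bond comes out with C4-C11 at 2.15 Å, and the forecast of 2.55 Å for C4-C11 came out 0.40 Å too long. For scale, the path ends with C6-C7 at 1.49 Å at the product end of the path and C4-C11 at 1.49 Å.

Next come the electrons, on these terms: bond orders are Wiberg bond orders in the IAO basis and charges are IAO charges, at B3LYP-D3(BJ)/def2-SVP. How much charge has moved between the molecules? Partner A has taken up 0.09 e of charge at the transition state, and partner B has given up 0.09 e of charge at the transition state. What has happened to the nitrogen pairs of the ring? The calculation shows a bond order of 1.58 for N5-N9 at the transition state and a bond order of 1.58 for N8-N10. The alkyne unit stands at a bond order of 2.36 for C7-C11.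

How far have the new bonds come? The bond order of C6-C7 at the transition state, 0.30, and that of C4-C11, 0.31, are about the same. In terms of progress, C6-C7 has made 29% of its change in bond order at the transition state, and C4-C11 has made 30% of its change in bond order. C4-C11 and C6-C7 are about equally far along at the transition state, and the step carries a synchronicity of 0.97 at the transition state. Along the path the bonds change in one stage. The two forming bonds have made 30% of their change in bond order on average at the transition state. The blind forecast that the transition state would be early holds: the transition state is early.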